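Put these two alkenes side by side, class, `[CH2:1]=[CH:4]C(C)(C)C` and `[CH2:1]=[CH:4]N(C)C(C)=O`, and you will find one change: a tert-butyl group on C4 in the one, an acetyl(methyl)amino group on C4 in the other. The partner in both cases is `[N-]=[N+]=O`, and the step is drawn as `[N-:3]=[N+:2]=[O:7].CC(C)(C)[CH:4]=[CH2:1]>>CC(C)(C)[C@H:4]1[N:3]=[N:2][O:7][CH2:1]1`.

Read that drawing with me. O7 binds C1 and N3 binds C4, so two bonds form and a ring of five atoms closes. C1-C4 drops to a single bond, and so does O7-N2. Where, then, does the varied group sit? It sits directly on C4, an atom that gains a bond in this step. That leaves you with two questions. What does the change do to the barrier? And what does it do to each new bond, the one at C4 and the one at the other end of the alkene?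

Take the energy question now. The setting, unless another is named: electronic energy, ωB97M-V/def2-TZVP//B3LYP-D3(BJ)/def2-SVP, the gas phase, with a barrier measured from the separated molecules. For this pair, from the tert-butyl member to the acetyl(methyl)amino member the barrier in electronic energy above the separated molecules at ωB97M-V/def2-TZVP//B3LYP-D3(BJ)/def2-SVP in the gas phase goes up by 3.3 kcal/mol, from 29.1 kcal/mol to 32.4 kcal/mol.

Now look at each transition state in turn. By bond order is meant the Wiberg bond order in the IAO basis, at B3LYP-D3(BJ)/def2-SVP. Which bond do you ask about next? The group sits on C4. The bond to ask about is N3-C4, and then the two forming bonds as a pair. In the calculation, the two members are about the same in the mean share of their change in bond order that the two forming bonds have made and the share of its change in bond order that N3-C4 has made, all at the transition state.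

What about O7-C1, at the other end of the alkene? The share of its change in bond order that O7-C1 has made at the transition state of the acetyl(methyl)amino member, 44%, is larger than that at the transition state of the tert-butyl member, 37%. How evenly do the two bonds change? The synchronicity at the transition state of the acetyl(methyl)amino member, 1.00, is larger than that at the transition state of the tert-butyl member, 0.92. Where does the saddle point stand on the path? The transition state is central in both members.

And where does the step end? The reaction energy in electronic energy between the separate, relaxed molecules of the two sides at ωB97M-V/def2-TZVP//B3LYP-D3(BJ)/def2-SVP in the gas phase for the acetyl(methyl)amino member, -7.4 kcal/mol, is higher than that for the tert-butyl member, -13.3 kcal/mol.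

Back to the barrier, then, and you can compare for yourself: the barrier in electronic energy above the separated molecules at B3LYP-D3(BJ)/def2-SVP in the gas phase for the acetyl(methyl)amino member, 27.4 kcal/mol, is higher than that for the tert-butyl member, 23.6 kcal/mol.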